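The question: in the reaction `C[C@H:9]1[O:5][CH:6]=[C:7]1Br>>C/[CH:9]=[C:7](\Br)[CH:6]=[O:5]`, which bonds change, and how high is the barrier?

The reactant `C[C@H:9]1[O:5][CH:6]=[C:7]1Br` is a four-membered ring of three carbons and one oxygen, with one double bond. C9 bears a methyl group and a hydrogen, is a stereocentre as drawn, and is bonded to O5 and to C7. C7 bears the bromine atom and carries no hydrogen; its neighbours in the ring are C9 and C6. C6 bears one hydrogen, is bonded to O5, and shares the double bond of the ring with C7. O5 stands between C6 and C9 and bears no substituent.

The product `C/[CH:9]=[C:7](\Br)[CH:6]=[O:5]` has no ring. It is an open chain in which the methyl group still stands on C9 and the bromine atom still stands on C7, while C6 and O5 make up an aldehyde group at the end of the chain. Both sides hold the same atoms, so this is the isomerisation of one molecule, with nothing added and nothing lost.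

Setting the two structures side by side gives the bond changes. O5-C9 breaks, and that one cut opens the ring. No new bond forms; the other three changes are changes of order. C6-C7 drops to a single bond. C7-C9 rises to a double bond. O5-C6 rises to a double bond. The drawn structures thus count one double bond on the left and two on the right. C7 is a double-bond carbon on both sides, joined across that double bond to C6 in the reactant and to C9 in the product. The stereocentre at C9 is gone in the product as drawn.

The structures leave the height of the barrier open, and that takes a calculation.

Energies are electronic, at B3LYP-D3(BJ)/def2-SVP; the barrier is counted from the minimum at the reactant end of the path; each number in a solvent rests on single points at the gas-phase geometries and is set against the gas phase; 0.5 kcal/mol or less counts as about the same.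

The calculation gives a barrier of 22.9 kcal/mol in the gas phase for this opening of the ring.

In acetonitrile the conductor-like model lowers the barrier by 1.7 kcal/mol and SMD lowers it by 1.4 kcal/mol.

In toluene the conductor-like model lowers the barrier by 0.9 kcal/mol and SMD lowers it by 0.7 kcal/mol.

In the conductor-like model the barrier comes out 0.8 kcal/mol lower in acetonitrile than in toluene.

By charge is meant the IAO charge.

The labelled atoms are O5, C6, C7 and C9 as drawn: O5-C9 breaks, C6-C7 drops to a single bond, C7-C9 rises to a double bond and O5-C6 rises to a double bond.

The labelled atoms bear 0.15 e more charge, whatever its sign, at the transition state than at the reactant end of the path.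

Of every 100 steps computed alike whose labelled atoms bear over 0.10 e more charge, signs aside, at the transition state, acetonitrile in the conductor-like model lowers the barrier in 64, leaves it about the same in 20 and raises it in 16: this step is one of the 64 with the lower barrier; in SMD acetonitrile lowers this step's barrier.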